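`C[Si](C)(C)C[B@@H-:7](C)[N+:9](C)=[CH2:4]`

A methyl group, a trimethylsilylmethyl group and the hydrogen H7 sit on the boron atom B7 in the reaction `C[Si](C)(C)C[B@@H-:7](C)[N+:9](C)=[CH2:4]>>C[Si](C)(C)C[B:7](C)[N:9](C)[CH3:4]`. The fourth bond of B7 goes to the nitrogen atom N9, which also carries a methyl group and is joined by a double bond to the methylene end C4. As drawn, B7 bears a formal negative charge and N9 a formal positive charge. As drawn, from left to right, this step is a hydride shift from boron to carbon in the Lewis adduct of a borane and an imine. The step starts from the Lewis adduct of the borane and the imine, and the B-N bond stays; the saddle point and the path are computed here for that adduct alone, in the gas phase. The B7-H7 bond breaks, and H7 ends on C4, where the new H7-C4 bond forms. N9 stands between B7 and C4, so H7 travels between atoms two bonds apart. The C4-N9 double bond drops to a single bond. New in the product is a methyl group at C4, which now bears three hydrogens; N9 is a neutral nitrogen with two methyl groups, and B7, neutral too, bears three substituents and no hydrogen. Both barriers are electronic energies in the gas phase, counted from the reactant at its lowest located minimum, on geometries from B3LYP-D3(BJ)/def2-SVP. From B3LYP/def2-SVP to B3LYP-D3(BJ)/def2-SVP this step's barrier goes from 28.0 kcal/mol to 27.9 kcal/mol: by -0.1 kcal/mol. The moves of 108 steps computed alike in its class have the median 0.0 kcal/mol; the middle eight tenths reach from -0.5 kcal/mol to +0.6 kcal/mol: this step lies inside that span. The class's median move, 0.0 kcal/mol, is slight, and the allowance is what counts; take the barrier at B3LYP/def2-SVP of a next step computed alike and add the median of its class; the barrier at B3LYP-D3(BJ)/def2-SVP should lie within 0.6 kcal/mol of that: no fewer than eight of ten counted steps lay within the allowance. This step's own two misses: 0.1 kcal/mol with nothing added, 0.1 kcal/mol with the median added (28.0 kcal/mol against 27.9 kcal/mol); the second is within the allowance. This step belongs to the 108 steps counted.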